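Notes on this step, starting from the drawing: `O=C1CC[N+:9](=[CH2:8])[N-:3]1.C[CH:5]=[CH2:1]>>C[C@@H:5]1[CH2:8][N:9]2CCC(=O)[N:3]2[CH2:1]1`. In the left partner, N9 carries the methylene carbon C8 through a double bond and has a formal plus charge. N9 is bonded to N3, which has the formal minus charge and sits next to the ring carbonyl carbon. Both nitrogens belong to a five-membered ring. In the alkene, C5 bears the methyl group and C1 is the bare methylene end. C8-C5 and N3-C1 are the two new bonds.

As drawn, from left to right, this step is a 1,3-dipolar cycloaddition of an azomethine imine to an alkene.

The forecaster reasoned that the carbonyl next to N3 would pull the negative charge into itself and raise the barrier above that of a bare azomethine imine. It also reasoned that propene would bring no strong match of donor and acceptor to lower it. The forecaster reasoned that two pi bonds turning into two sigma bonds and the loss of the charge-separated dipole would release energy. It thought the lost delocalization at N3 and the ring fusion would offset part of that.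

Ground rules for everything below: unless the sentence names something else, read every energy as electronic energy at ωB97M-V/def2-TZVP on geometries from B3LYP-D3(BJ)/def2-SVP in the gas phase and every barrier as measured from the separated molecules. In the calculation, the exo saddle point stands at a barrier of 11.6 kcal/mol at ωB97M-V/def2-TZVP//B3LYP-D3(BJ)/def2-SVP in the gas phase, in electronic energy, above the separated molecules. The blind forecast of 18.0 kcal/mol for the barrier in electronic energy above the separated molecules at ωB97M-V/def2-TZVP//B3LYP-D3(BJ)/def2-SVP in the gas phase turned out 6.4 kcal/mol too high.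

Now the kinds of energy. Zero-point energy is the vibrational energy a molecule keeps even at absolute zero. With zero-point energy included, the climb comes to a barrier of 13.4 kcal/mol at ωB97M-V/def2-TZVP//B3LYP-D3(BJ)/def2-SVP in the gas phase, in electronic energy with zero-point energy, above the separated molecules. In enthalpy, the saddle point stands at a barrier of 12.5 kcal/mol at ωB97M-V/def2-TZVP//B3LYP-D3(BJ)/def2-SVP in the gas phase, in enthalpy, above the separated molecules. Free energy comes next, with a barrier of 26.6 kcal/mol at ωB97M-V/def2-TZVP//B3LYP-D3(BJ)/def2-SVP in the gas phase, in free energy (harmonic, 1 atm), above the separated molecules. The Grimme treatment of the low modes gives a barrier of 26.4 kcal/mol at ωB97M-V/def2-TZVP//B3LYP-D3(BJ)/def2-SVP in the gas phase, in free energy (low modes after Grimme, 1 atm), above the separated molecules. The other standard state gives a barrier of 24.7 kcal/mol at ωB97M-V/def2-TZVP//B3LYP-D3(BJ)/def2-SVP in the gas phase, in free energy (harmonic, 1 M), above the separated molecules and a barrier of 24.5 kcal/mol at ωB97M-V/def2-TZVP//B3LYP-D3(BJ)/def2-SVP in the gas phase, in free energy (low modes after Grimme, 1 M), above the separated molecules.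

Now the levels of theory, on unchanged structures. With the saddle point and the minima on both sides kept as optimised at B3LYP-D3(BJ)/def2-SVP, the barrier in electronic energy above the separated molecules in the gas phase comes to 7.3 kcal/mol at B3LYP-D3(BJ)/def2-SVP, 14.5 kcal/mol at B3LYP/6-31G(d), 8.1 kcal/mol at M06-2X/6-31G(d), 5.7 kcal/mol at PBE0-D3(BJ)/def2-SVP and 11.6 kcal/mol at ωB97M-V/def2-TZVP. Taking them one at a time, going from B3LYP-D3(BJ)/def2-SVP to B3LYP/6-31G(d)//B3LYP-D3(BJ)/def2-SVP, in electronic energy in the gas phase, raises the barrier, counted from the separated molecules, by 7.2 kcal/mol. Likewise, going from B3LYP-D3(BJ)/def2-SVP to M06-2X/6-31G(d)//B3LYP-D3(BJ)/def2-SVP, in electronic energy in the gas phase, moves the barrier, counted from the separated molecules, by 0.8 kcal/mol: the two values count as about the same. And going from B3LYP-D3(BJ)/def2-SVP to PBE0-D3(BJ)/def2-SVP//B3LYP-D3(BJ)/def2-SVP, in electronic energy in the gas phase, lowers the barrier, counted from the separated molecules, by 1.6 kcal/mol.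

Now where the step leads. The path ends at a -38.7 kcal/mol reaction energy at ωB97M-V/def2-TZVP//B3LYP-D3(BJ)/def2-SVP in the gas phase, in electronic energy, between the minima at the two ends of the path. The geometry's own level shows a -35.0 kcal/mol reaction energy at B3LYP-D3(BJ)/def2-SVP in the gas phase, in electronic energy, between the minima at the two ends of the path. The step delivers a -44.5 kcal/mol reaction energy at ωB97M-V/def2-TZVP//B3LYP-D3(BJ)/def2-SVP in the gas phase, in electronic energy, between the separate, relaxed molecules of the two sides. The blind forecast of -38.0 kcal/mol for the reaction energy in electronic energy between the separate, relaxed molecules of the two sides at ωB97M-V/def2-TZVP//B3LYP-D3(BJ)/def2-SVP in the gas phase turned out 6.5 kcal/mol too high.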